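The question is how high the barrier of this step is, and what that figure becomes as the kind of energy changes.

The step as drawn is `C=CC[N+:9](=[CH2:2])[O-:4].N#C/[CH:5]=[CH:6]\C#N>>C=CC[N:9]1[CH2:2][C@@H:5](C#N)[C@@H:6](C#N)[O:4]1`. In the nitrone `C=CC[N+:9](=[CH2:2])[O-:4]`, the methylene end C2 carries two hydrogens and is double-bonded to N9. N9 bears the allyl group and a positive formal charge, and O4 on N9 bears the negative formal charge. In the alkene `N#C/[CH:5]=[CH:6]\C#N`, C5 and C6 share the double bond, and each bears one cyano group and one hydrogen.

As drawn, from left to right, this step is a 1,3-dipolar cycloaddition of a nitrone to an alkene.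

Two bonds form, C2-C5 and O4-C6, and a five-membered ring closes in `C=CC[N:9]1[CH2:2][C@@H:5](C#N)[C@@H:6](C#N)[O:4]1`. C2-N9 drops to a single bond, and C5-C6 drops to a single bond. The saddle point in question is the exo one, its reacting atoms forming a ring of five atoms.

The forecaster reasoned that the two cyano groups would lower the empty orbital of the alkene, and that this would bring the barrier down. The forecaster judged that C2 and the allyl group would impose no penalty. For the reaction energy, the forecaster reasoned that two pi bonds would be traded for two sigma bonds, and that this should give a negative value. It expected lost conjugation and repulsion between the neighbouring cyano groups to take some of that back.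

For the numbers, here the level is ωB97M-V/def2-TZVP//B3LYP-D3(BJ)/def2-SVP in the gas phase, energies are told in electronic energy and a barrier is measured from the separated molecules, save where something else is named. The calculation gives a barrier of 6.3 kcal/mol at ωB97M-V/def2-TZVP//B3LYP-D3(BJ)/def2-SVP in the gas phase, in electronic energy, above the separated molecules. The blind forecast of 11.0 kcal/mol for the barrier in electronic energy above the separated molecules at ωB97M-V/def2-TZVP//B3LYP-D3(BJ)/def2-SVP in the gas phase came out 4.7 kcal/mol too high.

Zero-point energy comes next, with a barrier of 7.8 kcal/mol at ωB97M-V/def2-TZVP//B3LYP-D3(BJ)/def2-SVP in the gas phase, in electronic energy with zero-point energy, above the separated molecules. Enthalpy then brings a barrier of 7.2 kcal/mol at ωB97M-V/def2-TZVP//B3LYP-D3(BJ)/def2-SVP in the gas phase, in enthalpy, above the separated molecules.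

The free energy of activation is the gap in Gibbs free energy between the saddle point and its starting molecules, the quantity that enters a rate expression. The harmonic treatment yields a barrier of 20.3 kcal/mol at ωB97M-V/def2-TZVP//B3LYP-D3(BJ)/def2-SVP in the gas phase, in free energy (harmonic, 1 atm), above the separated molecules. At B3LYP-D3(BJ)/def2-SVP in the gas phase, free energy (harmonic, 1 atm) in place of electronic energy raises the barrier, counted from the separated molecules, by 14.0 kcal/mol. Treating the low modes after Grimme yields a barrier of 20.9 kcal/mol at ωB97M-V/def2-TZVP//B3LYP-D3(BJ)/def2-SVP in the gas phase, in free energy (low modes after Grimme, 1 atm), above the separated molecules. The standard state is the remaining choice, and here the step shows a barrier of 18.4 kcal/mol at ωB97M-V/def2-TZVP//B3LYP-D3(BJ)/def2-SVP in the gas phase, in free energy (harmonic, 1 M), above the separated molecules, or a barrier of 19.0 kcal/mol at ωB97M-V/def2-TZVP//B3LYP-D3(BJ)/def2-SVP in the gas phase, in free energy (low modes after Grimme, 1 M), above the separated molecules.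

Now for where the step leads. The step carries a -32.4 kcal/mol reaction energy at ωB97M-V/def2-TZVP//B3LYP-D3(BJ)/def2-SVP in the gas phase, in electronic energy, between the separate, relaxed molecules of the two sides. The blind forecast of -30.0 kcal/mol for the reaction energy in electronic energy between the separate, relaxed molecules of the two sides at ωB97M-V/def2-TZVP//B3LYP-D3(BJ)/def2-SVP in the gas phase came out 2.4 kcal/mol too high. The path has a -21.9 kcal/mol reaction energy at ωB97M-V/def2-TZVP//B3LYP-D3(BJ)/def2-SVP in the gas phase, in electronic energy, between the minima at the two ends of the path. The same path has a -13.7 kcal/mol reaction energy at B3LYP-D3(BJ)/def2-SVP in the gas phase, in electronic energy, between the minima at the two ends of the path.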